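The bonds to be made and broken are read off the reaction `[CH:8]#[N+:1][CH2-:7].c1cncc(C[C:4]#[CH:5])c1>>c1cncc(C[C:4]2=[CH:5][CH:8]=[N:1][CH2:7]2)c1`. As drawn, from left to right, this step is a 1,3-dipolar cycloaddition of a nitrile ylide to an alkyne. Two bonds form, C8-C5 and C7-C4, and none is drawn as breaking. The nitrile ylide is a chain of three heavy atoms: C8 carries one hydrogen and a triple bond to the nitrogen N1, which bears the formal positive charge, and N1 is singly bonded to C7, a methylene end with the formal negative charge. The alkyne is a terminal one: C5 carries one hydrogen, and C4 carries a methylene linker that leads to a pyridine ring at a carbon meta to the ring nitrogen. The new bond C8-C5 joins the two hydrogen-bearing carbons, and the new bond C7-C4 joins the methylene end to the substituted alkyne carbon. C5-C4, triple in the alkyne, is drawn double in the product, and the triple bond of the ylide is drawn double as well, between C8 and N1. The product is a five-membered ring of C4, C5, C8, N1 and C7 with no formal charges. The level is B3LYP-D3(BJ)/def2-SVP throughout, and the kind of energy is electronic; the structures are the gas-phase ones throughout, and a solvent model is laid on them in single-point calculations; barriers are heights above the separated molecules. This step's barrier is 5.6 kcal/mol in the gas phase and 8.6 kcal/mol in a conductor-like polarizable continuum model of acetonitrile: the change of medium shifts the barrier by +3.0 kcal/mol. With 305 steps of this class counted, the same change of medium shifts the barrier by +1.8 kcal/mol in the median, and by +1.1 kcal/mol to +2.6 kcal/mol in eight of ten; this step, itself counted, lies above that span. For a further step that belongs to this class, the class's rule gives that step's barrier in the conductor-like model of acetonitrile as the one in the gas phase plus 1.8 kcal/mol, plus or minus 0.8 kcal/mol, the span's greatest distance from the median; what the margin covers is the shift's spread among the counted steps, not a model's error. Carried out on this step, the rule gives 5.6 kcal/mol plus 1.8 kcal/mol, that is 7.4 kcal/mol; the barrier computed in the conductor-like model of acetonitrile is 8.6 kcal/mol, a distance of 1.2 kcal/mol, outside the margin; without the 1.8 kcal/mol of the rule the gap is 3.0 kcal/mol.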